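Take the five-membered ring of `COC(=O)[C:9]1=[C:1](C=O)[N:5](C)[C:7](=[O:6])[C:8]1=[O:2]`. Going round it, the atoms are C9, C1, N5, C7 and C8, and C8 is bonded back to C9. N5 carries a methyl group and is bonded to both C1 and C7. C7 is an amide carbonyl carbon with O6 on it. Right next to it, C8 is a ketone carbon with O2 on it, so two carbonyl groups stand side by side in the ring. C9 and C1 share the one carbon-carbon double bond of the ring. C9 carries the methyl ester group, and C1 carries the formyl group, an aldehyde.

Now look at C7. It is held in the ring by two single bonds, one to N5 and one to C8, and its double bond goes to O6. Cut both of those single bonds and C7 comes away with O6 as a small molecule. As drawn, that is the step: `COC(=O)[C:9]1=[C:1](C=O)[N:5](C)[C:7](=[O:6])[C:8]1=[O:2]>>COC(=O)[C:9](/[C:1](C=O)=[N:5]/C)=[C:8]=[O:2].[C-:7]#[O+:6]`. Two bonds break, N5-C7 and C7-C8, and carbon monoxide, `[C-:7]#[O+:6]`, leaves. C7-O6 rises to a triple bond in that small molecule. What stays behind is an open chain, `C/[N:5]=[C:1](\C=O)[C:9](=[C:8]=[O:2])C(=O)OC`, and its bonds have to be redrawn. N5-C1 rises to a double bond, which gives an imine with the methyl group on N5. C9-C1 drops to a single bond. C8-C9 rises to a double bond, and C9, C8 and O2 now make up a ketene. The ester group on C9 and the formyl group on C1 come through the step untouched, so the product holds an imine, a ketene, an aldehyde and an ester in one short chain.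

What does it cost to pull C7 and O6 out of the ring? Energies are electronic, at B3LYP-D3(BJ)/def2-SVP; the barrier is counted from the minimum at the reactant end of the path; each number in a solvent rests on single points at the gas-phase geometries and is set against the gas phase; 0.5 kcal/mol or less counts as about the same. The calculation gives this ring opening a barrier of 44.8 kcal/mol in the gas phase. For acetonitrile, the conductor-like model raises the barrier by 3.7 kcal/mol; SMD raises it by 5.1 kcal/mol. For toluene, the conductor-like model raises the barrier by 2.1 kcal/mol; SMD raises it by 3.3 kcal/mol. Of the two solvents in the conductor-like model, acetonitrile gives the higher barrier, by 1.6 kcal/mol. By charge is meant the IAO charge. The labelled atoms are C1, N5, C7, C8 and C9 of the ring as drawn, plus the carbonyl oxygens O2 and O6, and the bonds that change at them are N5-C7 and C7-C8, which break, and N5-C1, C8-C9, C9-C1, C7-O6 and C8-O2, which change in order, though C8-O2 is drawn double on both sides and changes only in its computed order. Signs aside, the labelled atoms bear 0.12 e less charge at the transition state than at the reactant end of the path. Take 100 steps computed alike whose labelled atoms bear over 0.10 e less charge, signs aside, at the transition state: acetonitrile in the conductor-like model lowers the barrier in 31 of them, leaves it about the same in 36 and raises it in 33; this step is among the 33 with the higher barrier; in SMD acetonitrile raises this step's barrier.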